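Which groups sit on or next to the reacting atoms of `CC[C:2]#[N+:4][CH2-:3].C[C:1]([N+](=O)[O-])=[CH2:8]>>CC[C:2]1=[N:4][CH2:3][CH2:8][C@@:1]1(C)[N+](=O)[O-]`? In the ylide `CC[C:2]#[N+:4][CH2-:3]`, an ethyl group stands on C2, the carbon of the triple bond. The neighbouring N4 bears the formal positive charge, and C3, the methylene end on N4, bears the formal negative charge. In the nitroalkene `C[C:1]([N+](=O)[O-])=[CH2:8]`, C1 carries a methyl group and a nitro group, and C8 is a terminal methylene carbon with no substituent.

Which atoms meet? The product `CC[C:2]1=[N:4][CH2:3][CH2:8][C@@:1]1(C)[N+](=O)[O-]` settles this. It is a five-membered ring, and going round it one passes C2, N4, C3, C8 and C1, and then C2 again. So C2, with its ethyl group, is joined to C1, the carbon with the methyl and nitro groups, and the methylene end C3 is joined to the methylene end C8. The two substituted carbons end up side by side in the ring, and so do the two methylene carbons.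

What happens to the bonds as drawn? Two new bonds form in the same step, C2-C1 and C3-C8, and no bond breaks. C1-C8 drops to a single bond. The triple bond of the ylide reappears as the double bond inside the ring.

What becomes of the groups on the reacting carbons? The ethyl group stays on C2. The methyl and nitro groups stay on C1, which now has four neighbours, none of them hydrogen: C2, C8, the methyl carbon and the nitro nitrogen. The drawn product marks C1 as a stereocentre.

How high is the saddle point on the way to this ring?

Energies are electronic, at B3LYP-D3(BJ)/def2-SVP; the barrier is counted from the complex of the two partners; each number in a solvent rests on single points at the gas-phase geometries and is set against the gas phase; 0.5 kcal/mol or less counts as about the same. The calculation finds a barrier of 3.1 kcal/mol in the gas phase.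

In the conductor-like model acetonitrile lowers the barrier by 1.9 kcal/mol and toluene lowers it by 1.0 kcal/mol. In SMD acetonitrile lowers the barrier by 1.2 kcal/mol and toluene lowers it by 0.7 kcal/mol. Between the conductor-like model and SMD the barrier differs most for acetonitrile: by 0.7 kcal/mol, SMD's being the higher.

Charges are IAO charges. C1 and C8 are the two carbons of the nitroalkene's double bond, and C2 and C3 are the two carbon ends of the ylide with N4 between them; at these atoms C2-C1 and C3-C8 form and C1-C8 drops to a single bond. At the transition state the labelled atoms bear about as much charge, signs aside, as at the reactant end of the path. In every 100 steps computed alike whose labelled atoms bear about as much charge, signs aside, at the transition state, acetonitrile in the conductor-like model lowers the barrier in 51, raises it in 16 and leaves it about the same in 33: this step belongs to the 51 with the lower barrier; in SMD acetonitrile lowers this step's barrier.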